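`C[C@@H:1]1[CH2:8][C@@:6]1(N)[CH:7]=O`

On the ring carbons of the reactant, C6 bears an amino group and a formyl group, C1 bears a methyl group and one hydrogen, and C8 is a methylene carbon. The step as drawn is `C[C@@H:1]1[CH2:8][C@@:6]1(N)[CH:7]=O>>C/[CH:1]=[C:6](\N)[CH2:8][CH:7]=O`. The steps of its class are taken from two public data sets and computed anew: those in which the same pattern of bonds between the same elements forms, breaks and changes in order.

The reactant is a cyclopropane whose three ring atoms are C1, C6 and C8, and the formyl carbon C7 stands outside the ring on C6. C1 and C6 are both stereocentres as drawn. The reaction is an isomerisation: no atom enters or leaves, and each reacting carbon keeps the hydrogens it has as drawn, one on C1, two on C8, one on C7 and none on C6. The oxygen stays on C7, the nitrogen stays on C6 and the methyl group stays on C1. Two bonds break, C6-C7 and C1-C8. One bond forms, C8-C7, which moves the formyl group from C6 to the methylene carbon. The loss of C1-C8 opens the three-membered ring. At the saddle point the reacting atoms C1, C6, C7 and C8 form a ring of four atoms. The product is an open chain in which C6-C1 rises to a double bond. C1 now bears the methyl group and its hydrogen at one end of that double bond, and C6 bears the amino group and C8 at the other, so an enamine and an aldehyde stand in one chain, with C8 as the methylene link between them.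

Counted from the minimum at the reactant end of the path: electronic energies, gas phase, geometries from B3LYP-D3(BJ)/def2-SVP throughout. The barrier of this step: 63.9 kcal/mol at B3LYP/def2-SVP; 63.9 kcal/mol at B3LYP-D3(BJ)/def2-SVP; the move, 0.0 kcal/mol. Eight of ten of the 413 steps of its class computed alike show a move between -1.3 kcal/mol and +0.1 kcal/mol, with a median of -0.5 kcal/mol: this step lies inside that span. A small median move, -0.5 kcal/mol: what counts on a next step of this class computed alike is the allowance, 0.8 kcal/mol around the barrier at B3LYP/def2-SVP with the median added: it held in eight of ten or more of these steps. For this step the sum is 63.4 kcal/mol and the barrier at B3LYP-D3(BJ)/def2-SVP 63.9 kcal/mol: 0.5 kcal/mol apart, within the allowance; with nothing added the two barriers lie 0.0 kcal/mol apart; this step is one of the 413 steps counted.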